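In `C[C@@:3]1(Br)[CH:1]=[CH:2][S:5]1>>C/[C:3](Br)=[CH:1]\[CH:2]=[S:5]`, the bond that has to be broken is S5-C3; S5-C2 rises to a double bond, C1-C3 rises to a double bond, and C2-C1 drops to a single bond. As drawn, from left to right, this step is a four-electron ring opening of a 2H-thiete. The reactant is a four-membered ring of S5, C3, C1 and C2, its one carbon-carbon double bond lying between C1 and C2. C3 is a stereocentre as drawn, carrying a methyl group and a bromine atom; C1 and C2 carry one hydrogen each, and S5 carries no substituent. The product is an open chain, a thioaldehyde with the sulfur atom S5 at its end, bonded to C2 alone. Each new double bond lies between atoms already joined in the reactant. In the product C3 is a doubly bonded carbon and a stereocentre no longer. Across C1-C3 the drawing places the methyl group cis to C2 and the bromine atom trans to C2. Geometries, harmonic frequencies and energies are all computed at B3LYP-D3(BJ)/def2-SVP in the gas phase; the class is one in which one molecule becomes another; both reaction energies are differences between the reactant and the product, each at its lowest located minimum, product side less reactant side; 298.15 K, every species an ideal gas at 1 atm. A correction of -1.0 kcal/mol leads from this step's reaction energy of -11.2 kcal/mol in electronic energy to -12.2 kcal/mol in free energy. The entropy term alone comes to -1.4 kcal/mol: as many molecules leave as entered, and what changes is mostly vibration; the rest of the correction, +0.4 kcal/mol, is zero-point energy and thermal enthalpy. Leaving the class aside and counting all 14,077 computed steps in which one molecule becomes another, none larger than 26 non-hydrogen atoms, 0.0 kcal/mol is the median correction, and from -1.7 kcal/mol to +2.8 kcal/mol lie four in five; for a step whose class is not counted, that gives: the electronic reaction energy as it stands, margin 2.8 kcal/mol. In this one class 52 steps are counted: median correction -0.9 kcal/mol, four fifths of them between -1.5 kcal/mol and -0.2 kcal/mol; this step's own correction lies inside that range. The reaction energy in free energy of a further step of this class is estimated by its electronic reaction energy less 0.9 kcal/mol, the margin being 0.7 kcal/mol (how far that range reaches from its median); neither margin says how accurate a reaction energy is at this level: each measures the spread of the correction. Worked on this step, the rule by the count of molecules keeps -11.2 kcal/mol; computed: -12.2 kcal/mol; 1.0 kcal/mol apart, inside the count's margin of 2.8 kcal/mol. The class's rule yields -11.2 kcal/mol less 0.9 kcal/mol, that is -12.1 kcal/mol, and leaves 0.1 kcal/mol to the computed -12.2 kcal/mol: inside the class's margin of 0.7 kcal/mol; here the class's rule comes nearer.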